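`CC(C)C[C:2](=[O:6])[SiH3:1]`

In the reactant, C2 carries three neighbours: the silyl group with Si1, the doubly bonded oxygen O6, and an isobutyl chain, and the step is drawn as `CC(C)C[C:2](=[O:6])[SiH3:1]>>CC(C)C[C:2][O:6][SiH3:1]`. A methylene group joins C2 to the branching carbon of that chain, and the chain holds none of the bonds that change. On the right-hand side, `CC(C)C[C:2][O:6][SiH3:1]` has the silyl group on oxygen, and C2 is left with two neighbours, the chain and O6. The drawing asks for these changes: Si1-O6 forms, Si1-C2 breaks, and C2-O6 drops to a single bond. The step drawn here, read from left to right, is a 1,2-shift of silicon from carbon to oxygen in an acylsilane.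

The forecaster pictured silicon bridging C2 and O6 in a three-membered transition state. It reasoned that the carbonyl oxygen would pull silicon toward itself. The forecaster reasoned that the new silicon-oxygen bond would not pay for the lost carbonyl pi bond, so it expected the step to run uphill. The barrier should lie above that reaction energy because the three-membered transition state would carry a partly formed divalent carbon.

How high, then, is the saddle point? Unless something else is named, an energy here is an electronic energy at ωB97M-V/def2-TZVP on geometries from B3LYP-D3(BJ)/def2-SVP in the gas phase, and a barrier is counted from the reactant at its lowest located minimum. Counted in this way, the calculation finds a 29.6 kcal/mol barrier in electronic energy above the reactant at its lowest located minimum at ωB97M-V/def2-TZVP//B3LYP-D3(BJ)/def2-SVP in the gas phase. The blind forecast of 30.0 kcal/mol for the barrier in electronic energy above the reactant at its lowest located minimum at ωB97M-V/def2-TZVP//B3LYP-D3(BJ)/def2-SVP in the gas phase was 0.4 kcal/mol too high, which counts as a hit. The path also offers a starting point of its own, and from there the computed figure is a 29.5 kcal/mol barrier in electronic energy above the minimum at the reactant end of the path at ωB97M-V/def2-TZVP//B3LYP-D3(BJ)/def2-SVP in the gas phase.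

How does the number depend on the level, with the structures left as they are? With the saddle point and the minima on both sides kept as optimised at B3LYP-D3(BJ)/def2-SVP, the barrier in electronic energy above the reactant at its lowest located minimum in the gas phase comes to 37.2 kcal/mol at B3LYP-D3(BJ)/def2-SVP, 32.7 kcal/mol at M06-2X/6-31G(d), 29.7 kcal/mol at M06-2X/def2-TZVP, 37.0 kcal/mol at PBE0-D3(BJ)/def2-SVP and 29.6 kcal/mol at ωB97M-V/def2-TZVP. The natural reference is the level of the geometries. Going from B3LYP-D3(BJ)/def2-SVP to M06-2X/6-31G(d)//B3LYP-D3(BJ)/def2-SVP, in electronic energy in the gas phase, lowers the barrier, counted from the reactant at its lowest located minimum, by 4.5 kcal/mol. With the triple-zeta basis, going from B3LYP-D3(BJ)/def2-SVP to M06-2X/def2-TZVP//B3LYP-D3(BJ)/def2-SVP, in electronic energy in the gas phase, lowers the barrier, counted from the reactant at its lowest located minimum, by 7.5 kcal/mol. The remaining comparison concerns the other double-zeta result: going from B3LYP-D3(BJ)/def2-SVP to PBE0-D3(BJ)/def2-SVP//B3LYP-D3(BJ)/def2-SVP, in electronic energy in the gas phase, moves the barrier, counted from the reactant at its lowest located minimum, by 0.2 kcal/mol, which counts as about the same.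

Where the step leads is the last question. The path ends with a 27.6 kcal/mol reaction energy in electronic energy between the minima at the two ends of the path at ωB97M-V/def2-TZVP//B3LYP-D3(BJ)/def2-SVP in the gas phase. The geometry level has a 34.3 kcal/mol reaction energy in electronic energy between the minima at the two ends of the path at B3LYP-D3(BJ)/def2-SVP in the gas phase. The two sides show a 27.7 kcal/mol reaction energy in electronic energy between the separate, relaxed molecules of the two sides at ωB97M-V/def2-TZVP//B3LYP-D3(BJ)/def2-SVP in the gas phase. The blind forecast of 14.0 kcal/mol for the reaction energy in electronic energy between the separate, relaxed molecules of the two sides at ωB97M-V/def2-TZVP//B3LYP-D3(BJ)/def2-SVP in the gas phase was 13.7 kcal/mol too low.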